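Two reactants frame this case, and the interest lies in what stands on their reacting carbons. In the diene `Cl/[CH:2]=[CH:9]/[CH:7]=[CH2:6]`, one terminal carbon, C2, carries a chlorine atom, while the other terminal carbon, C6, is an unsubstituted methylene end. In the lactone `O=C1OCC[C:4]1=[CH2:3]`, C3 is an exocyclic methylene carbon, and C4, its partner in the double bond, belongs to a five-membered ring and is bonded directly to the carbonyl carbon.

The step as drawn is `Cl/[CH:2]=[CH:9]/[CH:7]=[CH2:6].O=C1OCC[C:4]1=[CH2:3]>>O=C1OCC[C@:4]12[CH2:6][CH:7]=[CH:9][C@H:2](Cl)[CH2:3]2`.

The step drawn here, read from left to right, is a Diels-Alder reaction.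

The new bonds are C6-C4 and C2-C3. C7-C9 rises to a double bond. C6-C7 drops to a single bond, C9-C2 drops to a single bond, and C4-C3 drops to a single bond. A new carbocycle of six atoms closes, and it shares C4 with the lactone. The transition state in the calculation is endo.

How high is that saddle point? And when the phrase "the barrier" is used for this one structure, what number does it stand for, and how far does that number move when the level of theory changes on unchanged geometries?

To fix the terms of the discussion, unless something else is named, an energy here is an electronic energy at ωB97M-V/def2-TZVP on geometries from B3LYP-D3(BJ)/def2-SVP in the gas phase and a barrier is counted from the separated molecules. On that footing, the step has a barrier of 18.6 kcal/mol above the separated molecules, in electronic energy at ωB97M-V/def2-TZVP//B3LYP-D3(BJ)/def2-SVP in the gas phase.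

That figure is one of five available for the same structures. Keeping the structures of the saddle point and of the minima on both sides as B3LYP-D3(BJ)/def2-SVP gave them, the barrier in electronic energy above the separated molecules in the gas phase is 11.9 kcal/mol at B3LYP-D3(BJ)/def2-SVP, 11.9 kcal/mol at B3LYP-D3(BJ)/6-31G(d), 14.4 kcal/mol at M06-2X/6-31G(d), 18.0 kcal/mol at ωB97X-D/6-311+G(d,p) and 18.6 kcal/mol at ωB97M-V/def2-TZVP.

Each alternative can then be set against the level that supplied the geometries. For the first comparison, set against B3LYP-D3(BJ)/def2-SVP, B3LYP-D3(BJ)/6-31G(d)//B3LYP-D3(BJ)/def2-SVP moves the barrier, counted from the separated molecules, by 0.0 kcal/mol: the two values count as about the same; both barriers are in electronic energy in the gas phase. For the second, set against B3LYP-D3(BJ)/def2-SVP, M06-2X/6-31G(d)//B3LYP-D3(BJ)/def2-SVP raises the barrier, counted from the separated molecules, by 2.5 kcal/mol; both barriers are in electronic energy in the gas phase. For the third, set against B3LYP-D3(BJ)/def2-SVP, ωB97X-D/6-311+G(d,p)//B3LYP-D3(BJ)/def2-SVP raises the barrier, counted from the separated molecules, by 6.1 kcal/mol; both barriers are in electronic energy in the gas phase.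

There remains the destination of the path, the spiro lactone `O=C1OCC[C@:4]12[CH2:6][CH:7]=[CH:9][C@H:2](Cl)[CH2:3]2`, with its chlorine on C2 and its double bond between C7 and C9.

The step has a reaction energy that comes to -45.3 kcal/mol between the minima at the two ends of the path, in electronic energy at ωB97M-V/def2-TZVP//B3LYP-D3(BJ)/def2-SVP in the gas phase.

The path shows a reaction energy that comes to -41.5 kcal/mol between the minima at the two ends of the path, in electronic energy at B3LYP-D3(BJ)/def2-SVP in the gas phase.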